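`CO/[CH:5]=[CH:9]/[CH:6]=[CH2:2].C[C:4](c1ccccc1)=[S:7]>>CO[C@H:5]1[CH:9]=[CH:6][CH2:2][C@:4](C)(c2ccccc2)[S:7]1`

`CO/[CH:5]=[CH:9]/[CH:6]=[CH2:2].C[C:4](c1ccco1)=[S:7]>>CO[C@@H:5]1[CH:9]=[CH:6][CH2:2][C@@:4](C)(c2ccco2)[S:7]1`

The pair shown is made of two reactions of a single class: each time, from left to right as drawn, a hetero-Diels-Alder reaction of a diene with a thiocarbonyl compound.

Both reactions start from one and the same diene, a four-carbon chain running C2, C6, C9, C5, with double bonds at C2-C6 and C9-C5 and a methoxy group on C5. Its partner on the left-hand side is in both cases a thiocarbonyl compound: carbon C4, double-bonded to sulfur S7 and carrying a methyl group. On the right-hand side of each reaction stands one molecule, a six-membered ring made of C5, C9, C6, C2, C4 and S7, five carbons and one sulfur.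

Reading the two sides against each other, a bench chemist sees the same changes in the phenyl member and the 2-furyl member. Two new bonds form, C2-C4 and C5-S7, and they close the ring. No atom leaves, and what is gone is three double bonds: C2-C6, C9-C5 and C4-S7 each drop to a single bond, while C6-C9 rises to a double bond.

The one group changed is the ring on C4: phenyl in the phenyl member, 2-furyl in the 2-furyl member. On the left-hand side it sits directly on the thiocarbonyl carbon C4. On the right-hand side it stands on that same atom, now a ring carbon bonded to S7 and C2, and C4 is an atom whose bonds change.

Lower means more negative or less positive, and a lower member is named only where the two differ by more than 1.0 kcal/mol; gas phase and electronic energy are common to the four reaction energies; at neither level is a structure relaxed again: reactants and products stand as optimised at B3LYP-D3(BJ)/def2-SVP; both reaction energies are defined alike: the difference between the separate, relaxed molecules of the two sides, with the left-hand side subtracted.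

At B3LYP-D3(BJ)/def2-SVP the reaction energy of the phenyl member is -29.2 kcal/mol and that of the 2-furyl member -25.7 kcal/mol: the phenyl member is lower in reaction energy by 3.5 kcal/mol.

The phenyl member's reaction energy at ωB97M-V/def2-TZVP amounts to -33.6 kcal/mol, the 2-furyl member's to -31.5 kcal/mol; the phenyl member's reaction energy is the lower of the two, by 2.1 kcal/mol.

Run the 2-furyl member's reaction forwards and the phenyl member's backwards, on paper: the energy of that exchange is the 2-furyl member's reaction energy less the phenyl member's.

As the level changes, the phenyl member's reaction energy shifts by -4.4 kcal/mol, the 2-furyl member's by -5.8 kcal/mol; the difference between the two changes by 1.4 kcal/mol, from +3.5 kcal/mol to +2.1 kcal/mol.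

Within the class (32 counted pairs from 54 reactions), signs aside, the median is 3.8 kcal/mol for a reaction energy's shift and 0.5 kcal/mol for a difference's change, and 1.1 kcal/mol bounds the change in eight pairs out of ten; of 26 pairs with a lower member at B3LYP-D3(BJ)/def2-SVP, that member is still the lower at ωB97M-V/def2-TZVP in 22, the other one in 1, and the call is too close in 3; this pair is one of the pairs counted for the class.

On a further pair from this class, the difference at B3LYP-D3(BJ)/def2-SVP serves as the estimate at ωB97M-V/def2-TZVP, to within 1.1 kcal/mol eight times out of ten; of the 26 ranked pairs the ranking survives in 22; one reaction energy alone shifts by 3.8 kcal/mol in the median, at least double the 0.5 kcal/mol of a difference; agreement between the two settings is counted; the accuracy of either level is a separate matter.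

Carried over unchanged, this pair's difference would be off by 1.4 kcal/mol, outside the 1.1 kcal/mol allowed; at B3LYP-D3(BJ)/def2-SVP as at ωB97M-V/def2-TZVP, the lower reaction energy belongs to the phenyl member.

How often such an estimate holds was counted on some computed cases of the class; for further cases it may hold less often.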